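Take nothing on trust, and begin at the reactant end of the path with the drawing alone: `COC(=O)C[N+:9](=[CH2:6])[O-:5].CCOC[C:7]#[CH:4]>>CCOC[C:7]1=[CH:4][CH2:6][N:9](CC(=O)OC)[O:5]1`. The step drawn here, read from left to right, is a 1,3-dipolar cycloaddition of a nitrone to an alkyne. The left-hand partner, `[CH2:6]=[N+:9]([O-:5])CC(=O)OC`, carries a positive charge on N9 and a negative charge on O5. N9 is double-bonded to the methylene carbon C6, single-bonded to O5, and bears a methylene arm that ends in the methyl ester group. The other partner, `[CH:4]#[C:7]COCC`, has a triple bond between C4 and C7: C4 is the terminal carbon with its hydrogen, and C7 bears the ethoxymethyl group.

Count the changes on the page. Two bonds form, C6-C4 and O5-C7. C6-N9 drops to a single bond. C4-C7 is drawn triple on the left and double on the right. The product, `CCOC[C:7]1=[CH:4][CH2:6][N:9](CC(=O)OC)[O:5]1`, holds a ring of five atoms: O5, C7, C4, C6 and N9. C7 keeps the ethoxymethyl group, N9 keeps the arm with the ester, and in the drawing of the product neither N9 nor O5 carries a charge. C6 has two hydrogens on both sides of the arrow and C4 has one, so no hydrogen moves.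

For energies and distances a sceptic turns to the calculation. Unless the sentence names something else, read every energy as electronic energy at B3LYP-D3(BJ)/def2-SVP in the gas phase and every barrier as measured from the complex of the two partners. Bond orders are Wiberg bond orders in the IAO basis.

At a point on the way up, how wide are the gaps at C6-C4 and O5-C7, and what does the energy read? At 24% of the stretch of the path in which the bonds change, the electronic energy at B3LYP-D3(BJ)/def2-SVP in the gas phase is 10.0 kcal/mol above the complex of the two partners, with C6-C4 at 2.37 Å (bond order 0.18), O5-C7 at 2.33 Å (0.15).

Now for the saddle point between the two ends. Where does the transition state lie? The transition state is reached at 38% of the stretch of the path in which the bonds change. And how long are C6-C4 and O5-C7 at that place? At 38% of the stretch of the path in which the bonds change, the electronic energy at B3LYP-D3(BJ)/def2-SVP in the gas phase is 11.8 kcal/mol above the complex of the two partners, with C6-C4 at 2.18 Å (bond order 0.35), O5-C7 at 2.21 Å (0.26).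

How high is the barrier? The computed profile has a barrier that comes to 11.8 kcal/mol above the complex of the two partners, in electronic energy at B3LYP-D3(BJ)/def2-SVP in the gas phase. Beside it stands a barrier that comes to 14.6 kcal/mol above the complex of the two partners, in electronic energy at ωB97M-V/def2-TZVP//B3LYP-D3(BJ)/def2-SVP in the gas phase.

Is that transition state early or late? Early or late is judged here by the bond orders: on average the two forming bonds have come 29% of their way at the transition state (early under 40%, late over 60%), which makes it early; the place on the way, in per cent of the stretch, is a second measure. The path runs in one stage.

Beyond the saddle point, what stands at C6-C4 and O5-C7? At 74% of the stretch of the path in which the bonds change, the electronic energy at B3LYP-D3(BJ)/def2-SVP in the gas phase is 10.3 kcal/mol below the complex of the two partners, with C6-C4 at 1.69 Å (bond order 0.87), O5-C7 at 1.84 Å (0.69). Note that the path goes on beyond the point at 74% of that stretch: the energy there is still 36.3 kcal/mol above the minimum at the product end of the path. The calculation gives a reaction energy that comes to -46.6 kcal/mol between the minima at the two ends of the path, in electronic energy at B3LYP-D3(BJ)/def2-SVP in the gas phase.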